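The bonds to be made and broken can be read between the labelled atoms of this reaction: `CC(=O)N/[C:7](=[CH:9]/[CH:2]=[CH2:3])[CH:4]=[CH2:6]>>CC(=O)N[C:7]1=[CH:4][CH2:6][CH2:3][CH:2]=[CH:9]1`. The step drawn here, read from left to right, is a 6 pi electrocyclic ring closure.

The one bond to be made is C3-C6, a new carbon-carbon single bond between the two ends of an open chain. No bond is broken outright; the other five changes are changes of order. C3-C2, C9-C7 and C4-C6 are the three double bonds of the reactant, and each drops to a single bond. C2-C9 and C7-C4 are the two single bonds that stand between them, and each rises to a double bond.

The reactant is a chain of six carbons, running C3, C2, C9, C7, C4, C6, with its double bonds in alternation. C3 and C6 are methylene ends, each with two hydrogens. C2, C9 and C4 each carry one hydrogen. C7, an inner carbon of the chain, carries none; it bears the nitrogen of an acetamide group, and that nitrogen keeps its own hydrogen and its acetyl group. Across the C9-C7 double bond as drawn, C2 and C4 stand on the same side. No bond to the acetamide group is among the changes.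

The product is a cyclohexadiene: C3-C6 closes a six-membered carbon ring. C3 and C6 are now ring methylene carbons, and C7 is a ring carbon of a double bond that bears the acetamide group.

Barriers from the reactant at its lowest located minimum, in electronic energy, in the gas phase, on geometries optimised at B3LYP-D3(BJ)/def2-SVP. The barrier of this step: 27.9 kcal/mol at B3LYP-D3(BJ)/def2-SVP; 29.7 kcal/mol at ωB97M-V/def2-TZVP; the move, +1.8 kcal/mol. The 171 steps of its class computed alike show +1.8 kcal/mol in the median for that change, eight of ten between +1.0 kcal/mol and +3.1 kcal/mol: this step lies inside that span. For a next step of this class computed alike: add the class's median to the barrier at B3LYP-D3(BJ)/def2-SVP and allow for 1.3 kcal/mol: so near the sum came to the barrier at ωB97M-V/def2-TZVP in eight of ten or more of these steps. Tried on this step: 29.7 kcal/mol expected, 29.7 kcal/mol found at ωB97M-V/def2-TZVP: off by 0.0 kcal/mol, inside the allowance.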